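Which bonds have to be made and broken in `COC(=O)[C:1](/[CH:5]=[N:8]/c1cccc(OC)c1)=[N+:3]=[N-:9]>>COC(=O)[c:1]1[cH:5][n:8](-c2cccc(OC)c2)[n:9][n:3]1`?

The step drawn here, read from left to right, is a ring closure of an alpha-diazoimine to a 1,2,3-triazole. One bond has to be made, N8-N9, and none has to be broken. N8 is the imine nitrogen and N9 the terminal nitrogen of the diazo group, which carries a formal negative charge and has no other substituent. C5-C1, a single bond in the reactant, gains double-bond character. N8-C5, the imine double bond, drops to a single bond, and so does the C1-N3 double bond of the diazo group.

Now for what each reacting atom carries. C1, the diazo carbon, bears the methyl ester group through its carbonyl carbon, and it is bonded to C5 and N3. C5 carries one hydrogen. N8 carries a phenyl ring with a methoxy group meta to the point of attachment. N3 is the central nitrogen of the diazo group, carries a formal positive charge, and stands between C1 and N9.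

The phenyl ring is the one ring of the reactant. The product has a second ring, with five members. It is closed by the new N8-N9 bond and runs C1, C5, N8, N9, N3 and back to C1. No formal charge stands on any atom of the product.

No structure was relaxed in a solvent model: each such model acts on the gas-phase geometries as they are; one level serves throughout, B3LYP-D3(BJ)/def2-SVP, and the energies are electronic; every barrier is taken from the reactant at its lowest located minimum. This step has a barrier of 7.3 kcal/mol in a conductor-like polarizable continuum model of acetonitrile and one of 6.7 kcal/mol in the SMD (solvation model based on density) continuum model of acetonitrile, and the shift is -0.6 kcal/mol. Taking the 92 counted steps of the class together, eight of ten shifts lie from -0.7 kcal/mol to -0.4 kcal/mol, around a median of -0.6 kcal/mol; this step belongs to those counted and lies within that span. As for a further step of this class, its barrier in the conductor-like model of acetonitrile less 0.6 kcal/mol stands for the one in the SMD model of acetonitrile, the margin being 0.2 kcal/mol (so far does the span reach from its median); such a margin leaves each model's own error aside. Put to this step, the rule gives 7.3 kcal/mol less 0.6 kcal/mol, or 6.7 kcal/mol: to the tenth the barrier computed in the SMD model of acetonitrile; had nothing been taken off, 0.6 kcal/mol would lie between the two.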